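Which bonds change in the step `c1cncc(-c2cccc([C:1]3=[CH:4][C:2](=[O:3])[C:10](=[O:5])[O:9]3)c2)c1>>c1cncc(-c2cccc([C:1]([CH:4]=[C:2]=[O:3])=[O:9])c2)c1.[C-:10]#[O+:5]`, and how high is its barrier? Two bonds have to break, O9-C10 and C10-C2, and no bond forms between atoms that were apart. Both of them end at C10, so the step takes C10 out of the ring.

The reactant as drawn is a five-membered ring made of C1, C4, C2, C10 and O9. Going round it, C1 is double-bonded to C4, C4 carries the one ring hydrogen and is singly bonded to C2, C2 bears the carbonyl oxygen O3, C10 bears the carbonyl oxygen O5, and O9 links C10 back to C1 by single bonds. C2 and C10 are joined directly, so the ring holds two neighbouring carbonyl groups. C1 also carries a phenyl ring, and that ring bears a pyridine ring at the meta position; neither of these two rings holds a labelled atom.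

Now follow the atoms. C10 departs with O5 alone, as carbon monoxide, so the oxygen of the departing molecule is O5 and the ring oxygen O9 stays on C1. C10-O5 is a double bond in the ring as drawn and a triple bond in carbon monoxide. O9 keeps C1 as its one partner, and O9-C1 rises to a double bond, which makes C1 a ketone carbon that holds the aryl group. C4-C1 drops to a single bond, and C2-C4 rises to a double bond. C2 has lost C10 and stands doubly bonded to both C4 and O3, the arrangement of a ketene. What remains is an open chain running from the aryl group through C1 and C4 to C2 and O3. One saddle point links the ring to the two products, and its height is a matter for calculation.

Energies are electronic, at B3LYP-D3(BJ)/def2-SVP; the barrier is counted from the minimum at the reactant end of the path; each number in a solvent rests on single points at the gas-phase geometries and is set against the gas phase; 0.5 kcal/mol or less counts as about the same. The calculation gives the loss of carbon monoxide from the ring a barrier of 28.3 kcal/mol in the gas phase. With the conductor-like model, acetonitrile raises the barrier by 3.4 kcal/mol; toluene raises it by 1.8 kcal/mol. With SMD, acetonitrile raises the barrier by 4.6 kcal/mol; toluene raises it by 2.9 kcal/mol. For acetonitrile SMD leaves the barrier 1.2 kcal/mol above the conductor-like model's, the larger of the two gaps between the models. By charge is meant the IAO charge. The labelled atoms are the ring atoms C1, C4, C2, C10 and O9 with the carbonyl oxygens O3 on C2 and O5 on C10, and at them O9-C10 and C10-C2 break, O9-C1 rises to a double bond, C2-C4 rises to a double bond, C4-C1 drops to a single bond and C10-O5 becomes the triple bond of carbon monoxide. The labelled atoms bear about as much charge, whatever its sign, at the transition state as at the reactant end of the path. Of every 100 steps computed alike whose labelled atoms bear about as much charge, signs aside, at the transition state, acetonitrile in the conductor-like model lowers the barrier in 46, leaves it about the same in 36 and raises it in 18: this step is one of the 18 with the higher barrier; in SMD acetonitrile raises this step's barrier.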